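The part that moves in all three of these is a single bond joining two aromatic rings, and what matters for a colleague reading the drawings sits on the atoms flanking that bond. In each the step is a biaryl-type turn through the plane. Each pair of rings brings its own neighbours to the bond, and I have set the three out one after another for you to read in turn. Both energies and geometries were computed with OrbMol v2, a neural network potential.

Start with `c1(c(Cl)cc(cc1)F)CNC(Cc1c[n:3][c:5](-[c:8]2[cH:4]cc(c[c:7]2F)F)[n:6]1[CH2:1]C)=O`, case A, where C5-C8 joins an imidazole to a fluorinated benzene ring, and a side chain runs from the imidazole through an amide to a benzyl group carrying chlorine and fluorine. Next to the axis of case A, N3 is bare, N6 bears a methylene carbon, C4 bears a hydrogen and C7 bears a fluorine. That methylene belongs to an ethyl group. Going through the plane brings N6 of case A past C4 and N3 past C7. The twist about C5-C8 of case A reads 1° in the transition state, against about 50° in the form it leaves and about 65° in the form it reaches. At the saddle point, where N6 of case A meets C4, H1···H4 is down to 1.84 Å.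

Next comes `[c:11]1(-[c:16]2[c:10](ccc([c:13]2[F:12])F)F)[n:15](c(=O)c(n[c:9]1Cl)-n1cccn1)[CH2:14]C(C)C`, case B, where C11-C16 joins a pyrazinone, which carries a pyrazole beside its carbonyl, to a fluorinated benzene ring. Next to the axis of case B, N15 bears a methylene carbon, C9 bears a chlorine, C10 bears a fluorine and C13 bears a fluorine. That methylene belongs to an isobutyl group. Going through the plane brings N15 of case B past C13 and C9 past C10. The angle between the two ring planes of case B goes from about 70° in the form it leaves to 7° at the transition state and to about 70° in the form it reaches. On the edge where N15 of case B faces C13, the closest contact at the transition state is H14···F12 at 2.20 Å.

Last is `c1(-c2[c:24]([NH2:20])[n:23]([n:19]n2)-[c:18]2[cH:21]ccc[c:22]2CO)onc(-c2sccc2)n1`, case C, where N23-C18 joins a triazole to a benzene ring, and the triazole also carries an oxadiazole that ends in a thiophene. Next to the axis of case C, C22 bears a methylene carbon, C21 bears a hydrogen, C24 bears an amino group and N19 is bare. That methylene ends in a hydroxyl group. At the saddle point C24 of case C faces C21 and N19 faces C22. The twist of one ring against the other of case C is about 55° in the form it leaves, 10° at the saddle and about 55° in the form it reaches. Where C24 of case C passes C21, H20···H21 closes to 1.79 Å in the transition state. A turn about N20-C24 of case C comes with the motion.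

How do the three barriers rank? Gas-phase electronic energy is meant, counted from the starting form. The computation yields a barrier of 4.8 kcal/mol for case A and a climb of 33.0 kcal/mol to the saddle point for case B. Alongside these it gives a saddle point 10.1 kcal/mol above the start for case C. Each barrier comes from one starting conformer only. The end of case A lies at 0.6 kcal/mol against the start, which counts as level. End minus start of case B comes to 0.1 kcal/mol, and the two count as level. The step of case C ends 1.7 kcal/mol above its start. A single way over the top was located per molecule, and others may exist. Setting the three barriers in a line gives the answer to the question. From the lowest barrier to the highest the order is case A, case C, case B. Keep the drawings beside that order when you read it, with the flanking groups in view. These are different molecules, so a gap in barrier need not come from the axis alone. The imidazole, the pyrazinone and the triazole each bring their own ring and their own side chains to the comparison. The potential mimics ωB97M-V/def2-TZVPD.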